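My notes talk about "the barrier" of a step as if there were one number for it, so which number is it?

Let us take a real case and look at the drawing before anything else: `N#Cc1ccc([C:1](=[S:3])[O:6][c:5]2ccccc2)cc1>>N#Cc1ccc([C:1]([S:3][c:5]2ccccc2)=[O:6])cc1`. Start at C1 on the left. It carries a ring with a cyano group at the position opposite C1, it is double-bonded to S3, and it is single-bonded to O6. O6 in turn carries a phenyl ring through C5. On the right, that same phenyl ring sits on S3, while C1 keeps its ring with the cyano group. So C5-S3 forms and C5-O6 breaks. Around C1, O6-C1 rises to a double bond and C1-S3 drops to a single bond.

The step drawn here, read from left to right, is a 1,3 shift of an aryl group from oxygen to sulfur in O-aryl thiono compounds.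

Now your question can be split into smaller ones. How high is the saddle point between these two structures? From which minimum is the climb counted? How far does the figure move when the geometries stay fixed and the level of theory changes? And how far does it move when the molecule is placed in a surrounding medium?

Any figure needs a convention behind it. Throughout this answer, energies are given in electronic energy at ωB97M-V/def2-TZVP//B3LYP-D3(BJ)/def2-SVP in the gas phase and a barrier is counted from the reactant at its lowest located minimum, unless something else is named. For this aryl shift, the calculation places a barrier of 44.1 kcal/mol at ωB97M-V/def2-TZVP//B3LYP-D3(BJ)/def2-SVP in the gas phase, in electronic energy, above the reactant at its lowest located minimum.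

Next comes the starting point of the count. The path itself runs down to a minimum at its reactant end, and that minimum is a starting point of its own. Counted from there, the step has a barrier of 44.1 kcal/mol at ωB97M-V/def2-TZVP//B3LYP-D3(BJ)/def2-SVP in the gas phase, in electronic energy, above the minimum at the reactant end of the path.

Now leave the structures alone and change only the method applied to them. Keeping the structures of the saddle point and of the minima on both sides as B3LYP-D3(BJ)/def2-SVP gave them, the barrier in electronic energy above the reactant at its lowest located minimum in the gas phase is 42.6 kcal/mol at B3LYP-D3(BJ)/def2-SVP, 44.2 kcal/mol at ωB97X-D/6-311+G(d,p), 46.9 kcal/mol at ωB97X-D/def2-SVP, 44.4 kcal/mol at ωB97X-D/def2-TZVP and 44.1 kcal/mol at ωB97M-V/def2-TZVP.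

Set each of these beside the level that supplied the geometries, one at a time. From B3LYP-D3(BJ)/def2-SVP to ωB97X-D/6-311+G(d,p)//B3LYP-D3(BJ)/def2-SVP the barrier, counted from the reactant at its lowest located minimum, rises by 1.6 kcal/mol; both barriers are in electronic energy in the gas phase. Next, from B3LYP-D3(BJ)/def2-SVP to ωB97X-D/def2-SVP//B3LYP-D3(BJ)/def2-SVP the barrier, counted from the reactant at its lowest located minimum, rises by 4.3 kcal/mol; both barriers are in electronic energy in the gas phase. Then, from B3LYP-D3(BJ)/def2-SVP to ωB97X-D/def2-TZVP//B3LYP-D3(BJ)/def2-SVP the barrier, counted from the reactant at its lowest located minimum, rises by 1.8 kcal/mol; both barriers are in electronic energy in the gas phase.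

What remains is the surroundings of the molecule, with two continuum treatments for each of two solvents. The barrier, counted from the reactant at its lowest located minimum, moves by 0.0 kcal/mol on the way from the gas phase into a conductor-like polarizable continuum model of acetonitrile, at B3LYP-D3(BJ)/def2-SVP, in electronic energy: the two values count as about the same. Likewise, the barrier, counted from the reactant at its lowest located minimum, moves by 0.1 kcal/mol on the way from the gas phase into the SMD (solvation model based on density) continuum model of acetonitrile, at B3LYP-D3(BJ)/def2-SVP, in electronic energy: the two values count as about the same.

The other solvent receives the same two treatments. The barrier, counted from the reactant at its lowest located minimum, moves by 0.0 kcal/mol on the way from the gas phase into a conductor-like polarizable continuum model of toluene, at B3LYP-D3(BJ)/def2-SVP, in electronic energy: the two values count as about the same. Likewise, the barrier, counted from the reactant at its lowest located minimum, moves by 0.0 kcal/mol on the way from the gas phase into the SMD (solvation model based on density) continuum model of toluene, at B3LYP-D3(BJ)/def2-SVP, in electronic energy: the two values count as about the same.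

Last, look at where the step leads once the aryl group has arrived on S3.

The step ends with a -10.8 kcal/mol reaction energy at ωB97M-V/def2-TZVP//B3LYP-D3(BJ)/def2-SVP in the gas phase, in electronic energy, between the minima at the two ends of the path.

It also carries a -8.8 kcal/mol reaction energy at B3LYP-D3(BJ)/def2-SVP in the gas phase, in electronic energy, between the minima at the two ends of the path.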